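`C1CC([CH2:5]/[CH:2]=[CH:11]\[CH:4]=[CH:1]/[CH:3]=[CH2:6])C1>>C1CC(/[CH:5]=[CH:2]/[CH:11]=[CH:4]\[CH:1]=[CH:3]/[CH3:6])C1`

`c1coc([CH2:5]/[CH:2]=[CH:11]\[CH:4]=[CH:1]/[CH:3]=[CH2:6])c1>>c1coc(/[CH:5]=[CH:2]/[CH:11]=[CH:4]\[CH:1]=[CH:3]/[CH3:6])c1`

The two reactions shown share their class: either one, taken from left to right as drawn, is a [1,7]-sigmatropic hydrogen shift.

One group is all that separates the two structures: the cyclobutyl member carries a cyclobutyl group on C5, and the 2-furyl member carries a 2-furyl group there. The cyclobutyl group is a saturated ring of four carbons; the 2-furyl group is a ring of four carbons and one oxygen, joined through a carbon next to the oxygen. On the left-hand side of each reaction stands an open chain of seven carbons, running C5, C2, C11, C4, C1, C3, C6. C5 is its saturated end and holds H5 and the group; C6 is a terminal methylene. On the right-hand side stands the isomer with the former H5 on C6, which is now a methyl end. In both members H5-C6 forms and H5-C5 breaks. C5-C2, C11-C4 and C1-C3 each rise to a double bond, while C2-C11, C4-C1 and C3-C6 each drop to a single bond. The group sits directly on C5 on both sides: on the left-hand side on the carbon that holds H5, on the right-hand side on a carbon of the new C5-C2 double bond. From C6, the atom that takes up H5, it stands at the opposite end of the chain.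

Structures are not part of the comparison: reactants and products are the gas-phase ones in both media; either member's reaction energy is a difference between the reactant and the product, each at its lowest located minimum: right-hand side less left-hand side; reaction energies are ranked with their signs, the more negative being the lower, and not ranked at 1.0 kcal/mol or less apart; the level B3LYP-D3(BJ)/def2-SVP and electronic energy are common to the four reaction energies. The cyclobutyl member has a reaction energy of -3.4 kcal/mol in the gas phase, the 2-furyl member one of -10.3 kcal/mol; the 2-furyl member's reaction energy is the lower of the two, by 6.9 kcal/mol. Taken in a conductor-like polarizable continuum model of toluene, the reaction energy is -3.5 kcal/mol in the cyclobutyl member's case and -10.3 kcal/mol in the 2-furyl member's; the 2-furyl member's reaction energy is the lower of the two, by 6.8 kcal/mol. The difference, the 2-furyl member's reaction energy less the cyclobutyl member's, is what a formal exchange would cost or give: the 2-furyl member's reaction forwards together with the cyclobutyl member's backwards. The step from the gas phase to the conductor-like model of toluene changes the reaction energy of the cyclobutyl member by -0.1 kcal/mol and that of the 2-furyl member by 0.0 kcal/mol; with its sign, the difference is -6.9 kcal/mol before and -6.8 kcal/mol after the change, 0.1 kcal/mol apart. Within the class (140 counted pairs from 63 reactions), signs aside, the median is 0.1 kcal/mol for a reaction energy's shift and 0.1 kcal/mol for a difference's change, and 0.3 kcal/mol bounds the change in eight pairs out of ten; of 90 pairs with a lower member in the gas phase, that member is still the lower in the conductor-like model of toluene in 88, the other one in none, and the call is too close in 2; this pair is part of that count. In the case of one more pair from this class, no correction is applied: the difference in the gas phase is taken over in the conductor-like model of toluene, and eight times out of ten that misses by 0.3 kcal/mol or less; the lower member stays the lower in 88 of 90 pairs that can be ranked; single reaction energies are shifted no more than differences in this class: 0.1 kcal/mol against 0.1 kcal/mol in the median; the accuracy of the continuum model is not what these counts test. Held against that rule, this pair's difference changes by 0.1 kcal/mol, within the rule's 0.3 kcal/mol; in the gas phase as in the conductor-like model of toluene, the lower reaction energy belongs to the 2-furyl member.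

How often such an estimate holds was counted on some computed cases of the class; for further cases it may hold less often.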